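A: The forecaster's first thought, on seeing this step, `c1ccc(Oc2ccc[c:6]([N+:5]#[C-:8])c2)cc1>>c1ccc(Oc2ccc[c:6]([C:8]#[N:5])c2)cc1`, concerned C6. The step drawn here, read from left to right, is a rearrangement of an isocyanide to a nitrile. In the drawing on the left, C6 is an aryl carbon bound to N5, N5 carries the formal positive charge, C8 carries the formal negative one, and N5 and C8 share a triple bond. On the right, C6 is bound to C8 and N5 is terminal. C6-C8 forms and C6-N5 breaks. The forecaster reasoned that C6 would slide from N5 toward C8.

B: What did it picture between the two ends?

A: The forecaster pictured C6 partly bonded to N5 and C8 at once. It reasoned that bridging the short carbon-nitrogen unit would be costly.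

B: And the rest of the molecule?

A: The forecaster argued that the pi system of the ring could help the bridge, and that the phenoxy group meta to C6 would leave the picture unchanged. From that cost the forecaster inferred a value for the barrier.

B: What of the geometry at the top?

A: The forecaster assumed that C6-N5 would stretch from its starting length. It reasoned that C6-C8 should be longer still, since carbon-carbon distances should run longer than carbon-nitrogen ones. The forecaster concluded that both partial bonds would be comparably advanced, and that the transition state would be central along the path.

B: Now the calculation. What sort of path does it find?

A: The path has a single stage. The calculation locates a saddle point with a single imaginary frequency of 397i cm-1.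

B: Start with the bond that breaks. How long is it?

A: The optimised structures have C6-N5 measuring 1.38 Å at the reactant end of the path and C6-N5 measuring 1.79 Å at the transition state. The forecast of 1.77 Å for C6-N5 was 0.02 Å too short, which counts as a hit.

B: And the bond that forms?

A: Its computed values are C6-C8 measuring 1.44 Å at the product end of the path and C6-C8 measuring 1.64 Å at the transition state. The forecast of 1.85 Å for C6-C8 was 0.21 Å too long.

B: How is the motion shared out in the imaginary mode?

A: C6-N5 makes up 80% of the stretching of the two forming and breaking bonds in the imaginary mode, while C6-C8 makes up 20% of the stretching of the two forming and breaking bonds in the imaginary mode.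

B: What about the electrons?

A: The bond orders are of Wiberg's kind, in the IAO basis and the charges are IAO charges, at B3LYP-D3(BJ)/def2-SVP. The calculation assigns C6-C8 with a bond order of 0.68 at the transition state and C6-N5 with a bond order of 0.45. C6-C8 has made 62% of its change in bond order, and C6-N5 has made 59% of its change in bond order. The two forming and breaking bonds have made 61% of their change in bond order on average. The blind forecast that the transition state would be central does not hold: the saddle point is late.

B: Does charge move on the atoms of the bridge?

A: The computed charges pair N5 with a charge of -0.10 e at the reactant end of the path with N5 with a charge of -0.17 e at the transition state. For the migrating atom they pair C6 with a charge of 0.10 e at the reactant end of the path with C6 with a charge of 0.11 e at the transition state.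

B: Then the energies. What does the whole step give?

A: Unless something else is named, an energy here is a free energy (harmonic, 1 atm) at ωB97M-V/def2-TZVP on geometries from B3LYP-D3(BJ)/def2-SVP in the gas phase, and a barrier is counted from the minimum at the reactant end of the path. The step comes with a -19.1 kcal/mol reaction energy in free energy (harmonic, 1 atm) between the minima at the two ends of the path at ωB97M-V/def2-TZVP//B3LYP-D3(BJ)/def2-SVP in the gas phase.

B: Does a continuum around the molecule move the barrier?

A: Going from the gas phase to the SMD (solvation model based on density) continuum model of acetonitrile at B3LYP-D3(BJ)/def2-SVP, in electronic energy, moves the barrier, counted from the reactant at its lowest located minimum, by 0.5 kcal/mol, which counts as about the same. Likewise, going from the gas phase to the SMD (solvation model based on density) continuum model of toluene at B3LYP-D3(BJ)/def2-SVP, in electronic energy, moves the barrier, counted from the reactant at its lowest located minimum, by 0.3 kcal/mol, which counts as about the same.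

B: And how high is the barrier itself, level by level?

A: The barrier in free energy (harmonic, 1 atm) above the minimum at the reactant end of the path in the gas phase, always with the saddle point and the minima on both sides as optimised at B3LYP-D3(BJ)/def2-SVP, comes to 40.5 kcal/mol at B3LYP-D3(BJ)/def2-SVP, 37.1 kcal/mol at B3LYP/6-31G(d), 37.7 kcal/mol at B3LYP-D3(BJ)/def2-TZVP, 36.8 kcal/mol at M06-2X/6-31G(d) and 35.5 kcal/mol at ωB97M-V/def2-TZVP. The blind forecast of 37.0 kcal/mol for the barrier in free energy (harmonic, 1 atm) above the minimum at the reactant end of the path at ωB97M-V/def2-TZVP//B3LYP-D3(BJ)/def2-SVP in the gas phase was 1.5 kcal/mol too high, which counts as a hit.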